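Start at the reactant end, with every bond still as drawn, and ask only what the drawing can tell. The reactant is `C[C:8](=O)[N:1](C)[O:6][CH2:5]C`. N1 carries three substituents: a methyl group, the acetyl carbon C8, and the oxygen O6. O6 in turn holds the methylene carbon C5 of an ethyl group. The product is `C[C:8](=O)[N+:1](C)([O-:6])[CH2:5]C`. There N1 has four substituents and a formal positive charge, O6 is bonded to N1 alone and has a formal negative charge, and C5 is attached to N1. Reading one drawing against the other, the C5-O6 bond breaks and the C5-N1 bond forms, while O6 and N1 stay joined throughout. The ethyl group moves from one atom to its direct neighbour.

That much is bookkeeping, and several things remain open. How high is the path? Where on it does the transition state lie? How far has each of the two bonds come at a given place? Is there any stop on the way?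

Nothing of this can be discussed until the terms are fixed. For the energies, the level is B3LYP-D3(BJ)/def2-SVP in the gas phase and the energies are given in electronic energy, unless something else is named; a barrier is counted from the minimum at the reactant end of the path. For the bonds, bond orders are Wiberg bond orders in the IAO basis.

What has to be known next is where C5 stands between its two partners close to the start of the change. In the calculation, 8% into the stretch of the path in which the bonds change, the electronic energy at B3LYP-D3(BJ)/def2-SVP in the gas phase stands at 42.2 kcal/mol above the minimum at the reactant end of the path; C5-N1 is 2.09 Å long (bond order 0.02), C5-O6 is 1.70 Å long (0.84).

Is there a resting place between here and the product side? According to the computed profile, the path has a single stage.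

Then the sceptic asks where each bond passes the midpoint of its own change. For the bond to oxygen, C5-O6 reaches half of its change at 55% of the stretch of the path in which the bonds change. For the bond to nitrogen, C5-N1 reaches half of its change at 66% of that stretch.

And the top of the path? Along the same scale, the transition state comes at 66% of that stretch. Measured on the bonds themselves, judged by how far the bond changes have come, the transition state is central.

Now the height can be asked for. The path's own summit gives a 77.8 kcal/mol barrier in electronic energy above the minimum at the reactant end of the path at B3LYP-D3(BJ)/def2-SVP in the gas phase. Does one method alone carry that number? A second energy on the same geometries gives a 76.3 kcal/mol barrier in electronic energy above the minimum at the reactant end of the path at ωB97M-V/def2-TZVP//B3LYP-D3(BJ)/def2-SVP in the gas phase.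

One question is left: where do C5, O6 and N1 stand at the far end of the change, and what is the energy there? On the product side, 97% into the stretch of the path in which the bonds change, the electronic energy at B3LYP-D3(BJ)/def2-SVP in the gas phase stands at 65.2 kcal/mol above the minimum at the reactant end of the path; C5-N1 is 1.73 Å long (bond order 0.78), C5-O6 is 2.05 Å long (0.06).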